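`CC(C)(C)/[CH:8]=[CH:6]\[O:9][CH2:5]/[CH:4]=[CH:7]/C`

Notes to self on what "the barrier" means for this rearrangement. The ring where the bonds change runs C8, C6, O9, C5, C4, C7: six atoms, and the transition state that closes it is a chair. The starting ether is `CC(C)(C)/[CH:8]=[CH:6]\[O:9][CH2:5]/[CH:4]=[CH:7]/C` and the aldehyde that comes out is `CC(C)(C)[C@@H:8]([C@@H:7](C)[CH:4]=[CH2:5])[CH:6]=[O:9]`. Reading the drawings: C8-C7 forms and O9-C5 breaks. C6-O9 rises to a double bond and C5-C4 rises to a double bond. C8-C6 drops to a single bond and C4-C7 drops to a single bond. The tert-butyl group sits on C8 and a methyl group on C7, the two atoms that get joined.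

One saddle point, then, but how high is it, and how does the answer depend on which energy I quote and on which level I take it from?

Convention for these notes: unless something else is named, an energy here is an electronic energy at ωB97M-V/def2-TZVP on geometries from B3LYP-D3(BJ)/def2-SVP in the gas phase, and a barrier is counted from the reactant at its lowest located minimum. The calculation gives a barrier in electronic energy above the reactant at its lowest located minimum at ωB97M-V/def2-TZVP//B3LYP-D3(BJ)/def2-SVP in the gas phase that comes to 36.7 kcal/mol.

Now the kinds of energy. With the vibrational ground level included I get a barrier in electronic energy with zero-point energy above the reactant at its lowest located minimum at ωB97M-V/def2-TZVP//B3LYP-D3(BJ)/def2-SVP in the gas phase that comes to 35.7 kcal/mol. Next in line stands a barrier in enthalpy above the reactant at its lowest located minimum at ωB97M-V/def2-TZVP//B3LYP-D3(BJ)/def2-SVP in the gas phase that comes to 35.1 kcal/mol. For that step, going from electronic energy to enthalpy at B3LYP-D3(BJ)/def2-SVP in the gas phase lowers the barrier, counted from the reactant at its lowest located minimum, by 1.6 kcal/mol. The free energy comes next, as a barrier in free energy (harmonic, 1 atm) above the reactant at its lowest located minimum at ωB97M-V/def2-TZVP//B3LYP-D3(BJ)/def2-SVP in the gas phase that comes to 38.1 kcal/mol. As a shift, going from electronic energy to free energy (harmonic, 1 atm) at B3LYP-D3(BJ)/def2-SVP in the gas phase raises the barrier, counted from the reactant at its lowest located minimum, by 1.4 kcal/mol. Treating the low modes differently leaves a barrier in free energy (low modes after Grimme, 1 atm) above the reactant at its lowest located minimum at ωB97M-V/def2-TZVP//B3LYP-D3(BJ)/def2-SVP in the gas phase that comes to 37.0 kcal/mol. Here going from electronic energy to free energy (low modes after Grimme, 1 atm) at B3LYP-D3(BJ)/def2-SVP in the gas phase moves the barrier, counted from the reactant at its lowest located minimum, by 0.3 kcal/mol, which counts as about the same.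

Reminder on standard states: for a dissolved species the free energy refers to unit molar concentration, while the gas convention refers to unit atmospheric pressure. What does that switch do to a step with one molecule on either side? Computed with the molar reference, the result is a barrier in free energy (harmonic, 1 M) above the reactant at its lowest located minimum at ωB97M-V/def2-TZVP//B3LYP-D3(BJ)/def2-SVP in the gas phase that comes to 38.1 kcal/mol. With the other treatment of low modes it is a barrier in free energy (low modes after Grimme, 1 M) above the reactant at its lowest located minimum at ωB97M-V/def2-TZVP//B3LYP-D3(BJ)/def2-SVP in the gas phase that comes to 37.0 kcal/mol.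

Then the level of theory, same geometries throughout. Side by side: on the geometries optimised at B3LYP-D3(BJ)/def2-SVP, the saddle point's and those of the minima on both sides, the barrier in electronic energy above the reactant at its lowest located minimum in the gas phase comes to 30.0 kcal/mol at B3LYP-D3(BJ)/def2-SVP, 28.2 kcal/mol at B3LYP-D3(BJ)/6-31G(d), 37.0 kcal/mol at M06-2X/6-31G(d), 32.8 kcal/mol at PBE0-D3(BJ)/def2-TZVP and 36.7 kcal/mol at ωB97M-V/def2-TZVP. Each one can also be read against the level that made the geometries. For the other basis set with the same functional, set against B3LYP-D3(BJ)/def2-SVP, B3LYP-D3(BJ)/6-31G(d)//B3LYP-D3(BJ)/def2-SVP lowers the barrier, counted from the reactant at its lowest located minimum, by 1.8 kcal/mol, both in electronic energy in the gas phase. Changing the functional, set against B3LYP-D3(BJ)/def2-SVP, M06-2X/6-31G(d)//B3LYP-D3(BJ)/def2-SVP raises the barrier, counted from the reactant at its lowest located minimum, by 7.0 kcal/mol, both in electronic energy in the gas phase. And finally, set against B3LYP-D3(BJ)/def2-SVP, PBE0-D3(BJ)/def2-TZVP//B3LYP-D3(BJ)/def2-SVP raises the barrier, counted from the reactant at its lowest located minimum, by 2.8 kcal/mol, both in electronic energy in the gas phase.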